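What happens to the atoms when this nitrone and this alkyne react, and how high is the barrier?

Start with the ring of five reacting atoms at the saddle point, and read its members off the reaction as drawn: `C1CC1[N+:4](=[CH2:6])[O-:2].FC(F)(F)[C:3]#[CH:8]>>FC(F)(F)[C:3]1=[CH:8][O:2][N:4](C2CC2)[CH2:6]1`.

The step drawn here, read from left to right, is a 1,3-dipolar cycloaddition of a nitrone to an alkyne.

Take the two molecules in turn. The nitrone `[CH2:6]=[N+:4]([O-:2])C1CC1` has a chain of three atoms: C6 is a methylene end, doubly bonded to N4, and N4 is singly bonded to O2. As drawn, N4 carries a formal plus charge and O2 a formal minus charge. The third substituent on N4 is a cyclopropyl group, a three-membered carbon ring that takes no part in the bond changes. The alkyne `[CH:8]#[C:3]C(F)(F)F` offers two carbons, C3 and C8, joined by a triple bond. C8 is the terminal carbon and carries one hydrogen, while C3 carries the trifluoromethyl group.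

Now pair the ends. The methylene carbon C6 bonds to C3, the carbon with the trifluoromethyl group, and O2 bonds to C8, the carbon with the hydrogen. Two bonds form, then: C6-C3 and O2-C8. C6-N4 drops to a single bond. C3-C8, a triple bond in the alkyne, is drawn as a double bond in the product.

The product `FC(F)(F)[C:3]1=[CH:8][O:2][N:4](C2CC2)[CH2:6]1` is a neutral five-membered ring, closed by the new carbon-carbon and carbon-oxygen bonds. C3 now carries the trifluoromethyl group and C6 as well as its double bond to C8, C8 carries O2 and its hydrogen, and N4 carries the cyclopropyl group, O2 and C6 with formal charges gone.

Both barriers count from the separated molecules, at B3LYP-D3(BJ)/def2-SVP in the gas phase, with geometries and harmonic frequencies of that level; in this class two molecules meet at the saddle point. The energy that vibrations keep at absolute zero, the zero-point energy, differs between starting point and saddle point: that difference is added. This reaction's barrier: 2.8 kcal/mol in electronic energy, 4.0 kcal/mol with zero-point energy; the correction is +1.2 kcal/mol. Over 203 counted reactions of the class: a median of +1.1 kcal/mol, +0.8 kcal/mol to +1.4 kcal/mol for four in five. Among these reactions a correction of +1.1 kcal/mol brought the electronic barrier to the one with zero-point energy, within a margin of 0.3 kcal/mol, in at least four cases in five. For this reaction the sum is 3.9 kcal/mol, the computed barrier 4.0 kcal/mol: a gap of 0.1 kcal/mol, inside the margin.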